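Which bonds have to be made and broken in `CN(C)C(=O)[C:6]1=[CH:7][CH2:11][CH2:8][CH:4]=[CH:13]1.[CH2:5]=[CH2:2]>>CN(C)C(=O)[c:6]1[cH:7][cH:11][cH:8][cH:4][cH:13]1.[CH3:5][CH3:2]`, and what does each molecule become? The step drawn here, read from left to right, is a transfer of two hydrogens from a dihydroarene to an alkene, drawn as one step. Two bonds form, H11-C5 and H8-C2, and two break, H11-C11 and C8-H8. H11 passes from C11 to C5, and H8 passes from C8 to C2. Two molecules stand on the left. One is a six-membered carbon ring with the dimethylamide group on C6; its double bonds are C6-C7 and C4-C13, and the single bond C13-C6 lies between them. C11 and C8 are neighbouring ring carbons with two hydrogens each, H11 being one of the pair on C11 and H8 one of the pair on C8; C11 is also bonded to C7, and C8 to C4. The other molecule is ethene, with C5 and C2 joined by a double bond and two hydrogens on each carbon. Two molecules stand on the right as well. One is a benzene ring with the dimethylamide group on C6 and one hydrogen on each of the other five ring carbons. The other is ethane, with the former H11 on C5 and the former H8 on C2, three hydrogens on each carbon. C5-C2 drops to a single bond. C11-C8, C11-C7, C8-C4 and C13-C6 gain double-bond character. A reaction energy is the difference between the separate, relaxed molecules of the two sides; the geometries come from B3LYP-D3(BJ)/def2-SVP and stay the same at both levels; all energies are electronic energies in the gas phase. The reaction energy of this step is -40.8 kcal/mol at M06-2X/def2-TZVP, -39.9 kcal/mol at ωB97M-V/def2-TZVP, a shift of +0.9 kcal/mol. For this class (42 counted steps), the shift has its median at +0.6 kcal/mol; +0.4 kcal/mol to +0.8 kcal/mol holds eight of ten; this step is among those counted and lies over that span. As to a further step of the class, its reaction energy at M06-2X/def2-TZVP plus 0.6 kcal/mol stands for the one at ωB97M-V/def2-TZVP, usually to within 0.2 kcal/mol, as far as that span reaches from the median; such a margin covers the move from one level to the other and says nothing of the error left at the second. Worked on this step, -40.8 kcal/mol plus 0.6 kcal/mol makes -40.2 kcal/mol; the calculation at ωB97M-V/def2-TZVP has -39.9 kcal/mol; the difference, 0.3 kcal/mol, is outside the margin.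

How often such an estimate holds was counted on some computed cases of the class; for further cases it may hold less often.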